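Let us put both partners on the board and read what is drawn. The first is `CC(C)=C(C)N`, with labels `C[C:5](=[C:6](C)C)[NH2:9]`. C5 carries a methyl group and the amino nitrogen N9, C6 carries two methyl groups, and H9 sits on N9. The second partner is `C=NN`, with labels `N[N:8]=[CH2:7]`. C7 is a bare methylene end, doubly bonded to N8, and N8 carries an amino group. The product is `[H]/N=C(\C)C(C)(C)CNN`.

Which bonds have to change? C6-C7 forms and H9-N8 forms. N9-H9 breaks. In the drawing C5-C6 drops to a single bond, C5-N9 rises to a double bond, and C7-N8 drops to a single bond. Counting round the atoms C6, C7, N8, H9, N9 and C5, we see that the reacting atoms close a ring of six at the transition state.

Before any number goes up, let us hear what a forecaster who saw only these drawings made of them. The forecaster reasoned that N9 makes C6 a strong nucleophile, so that C6 would reach for C7 at the start. It reasoned that the amino group on N8 feeds electron density toward C7 and N8, so that C7 should be only a fair electrophile and N8 a good base for H9. The forecaster pictured charge building up on both fragments, and it thought that H9 would cross only then to quench it. The carbon-carbon bond was therefore expected to change before the hydrogen transfer, with the path expected to run in two stages through one saddle point. For the barrier the forecaster argued that the strong nucleophile and the easy ring should help, while the electron-rich partner and the quaternary carbon growing at C6 should cost something. The saddle point was expected to be central.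

Now we walk the path. Two conventions go in the corner of the board: barriers are counted from the complex of the two partners; unless something else is named they are given in electronic energy, in the gas phase, at B3LYP-D3(BJ)/def2-SVP, and by bond order is meant the Wiberg bond order in the IAO basis.

We begin at the reactant end and look at where C6 stands relative to C7, and at H9 between its two nitrogens: 2% into the stretch of the path in which the bonds change, the electronic energy at B3LYP-D3(BJ)/def2-SVP in the gas phase stands at 10.6 kcal/mol above the complex of the two partners; C6-C7 is 2.55 Å long (bond order 0.07), H9-N8 is 1.98 Å long (0.05), N9-H9 is 1.02 Å long (0.86).

How high is the top? At the saddle point we find a barrier in electronic energy above the complex of the two partners at B3LYP-D3(BJ)/def2-SVP in the gas phase that comes to 25.6 kcal/mol. Beside it we write a barrier in electronic energy above the complex of the two partners at ωB97M-V/def2-TZVP//B3LYP-D3(BJ)/def2-SVP in the gas phase that comes to 29.8 kcal/mol. On that height, the blind forecast of 20.0 kcal/mol for the barrier in electronic energy above the complex of the two partners at B3LYP-D3(BJ)/def2-SVP in the gas phase came out 5.6 kcal/mol too low.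

Where does the top lie? The transition state comes at 58% of the stretch of the path in which the bonds change. The blind forecast that the transition state would be central holds: judged by how far the bond changes have come, the transition state is central.

Next we cross to the product side and ask again which nitrogen H9 is close to, and what the carbon-carbon distance is: 76% into the stretch of the path in which the bonds change, the electronic energy at B3LYP-D3(BJ)/def2-SVP in the gas phase stands at 11.1 kcal/mol above the complex of the two partners; C6-C7 is 1.80 Å long (bond order 0.80), H9-N8 is 1.06 Å long (0.74), N9-H9 is 1.58 Å long (0.17).

What about the sequence of the two forming bonds? In the calculation C6-C7 is half changed at 53% of the stretch of the path in which the bonds change, and H9-N8 is half changed at 63% of that stretch. Turning to the sequence itself: the blind forecast that C6-C7 would change before H9-N8 along the path has the numbers leaning its way: they put C6-C7 ahead, though not by enough on every measure for a firm call.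

That leaves the shape of the whole path, where the forecast that the path would run in two stages does not hold: the path runs in one stage.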